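Student: What happens along this step, and how high is its barrier?

Tutor: Read the groups off the drawing first: `COC[S-:4].C[S:3][S:5]C1CC1>>COC[S:4][S:5]C1CC1.C[S-:3]`. On the left, S4 carries the negative charge and sits on a methylene carbon, and that carbon also bears a methoxy group. In the disulfide, S3 carries a methyl group and S5 carries a cyclopropyl group. The step drawn here, read from left to right, is a thiol-disulfide exchange, in which a thiolate attacks one sulfur of a disulfide and the other sulfur leaves as a thiolate. This calculation treats one thiolate anion and one disulfide in a continuum model of the solvent, with no explicit solvent molecule and with no thiol or added base. Partner A is `COC[S-:4]`, which bears S4, and partner B is `C[S:3][S:5]C1CC1`, which bears S3 and S5.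

Now compare the two sides of the arrow. S4 ends up bonded to S5, so S4-S5 forms. S5-S3 breaks, and S3 ends up with the negative charge and its methyl group alone. Do the attack and the departure come as separate events with a minimum between them, or as one passage? The path runs in two stages through a single transition state, with no minimum between them.

For what comes next, bond orders are Wiberg bond orders in the IAO basis and charges are IAO charges, at B3LYP-D3(BJ)/ma-def2-SVP (with p functions on hydrogen). How do the two bonds behave along that path? Along the path S5-S3 and S4-S5 change together. And how long are they? The calculation has S5-S3 measuring 2.10 Å at the reactant end of the path and S4-S5 measuring 2.10 Å at the product end of the path. The optimised transition state has S4-S5 at 2.43 Å and S5-S3 at 2.60 Å at the transition state, with a single imaginary frequency of 132i cm-1. How far has each bond come there? The structure carries a bond order of 0.56 for S4-S5 at the transition state and a bond order of 0.41 for S5-S3. The two forming and breaking bonds have made 57% of their change in bond order on average, and the saddle point is central.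

Which partner gives electrons? Begin with the frontier orbitals: the gap from the HOMO of partner A to the LUMO of partner B at B3LYP-D3(BJ)/ma-def2-SVP (with p functions on hydrogen), 4.1 eV, is smaller than the gap from the HOMO of partner B to the LUMO of partner A at B3LYP-D3(BJ)/ma-def2-SVP (with p functions on hydrogen), 7.2 eV. Next come the charges, and the attacking sulfur has S4 with a charge of -0.88 e at the reactant end of the path and S4 with a charge of -0.36 e at the transition state. For the leaving sulfur, the path has S3 with a charge of -0.02 e at the reactant end of the path and S3 with a charge of -0.50 e at the transition state. Over the whole molecules, partner A has given up 0.58 e of charge at the transition state, and partner B has taken up 0.58 e of charge at the transition state.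

Now we can turn to energies. Unless something else is named, barriers are counted from the complex of the two partners and given in enthalpy, in a conductor-like polarizable continuum model of water, at ωB97M-V/def2-TZVP//B3LYP-D3(BJ)/ma-def2-SVP (with p functions on hydrogen); the geometries were optimised in that medium too. What does it cost to bend each partner into shape? Here the electronic distortion energy of partner A at B3LYP-D3(BJ)/ma-def2-SVP (with p functions on hydrogen) in a conductor-like polarizable continuum model of water, 0.3 kcal/mol, is smaller than that of partner B, 21.3 kcal/mol. Once bent, the partners meet with an electronic interaction energy of -18.8 kcal/mol between the two distorted partners at the transition state at B3LYP-D3(BJ)/ma-def2-SVP (with p functions on hydrogen) in a conductor-like polarizable continuum model of water.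

So how high is the climb? The calculation gives a barrier of 14.2 kcal/mol in enthalpy above the complex of the two partners at ωB97M-V/def2-TZVP//B3LYP-D3(BJ)/ma-def2-SVP (with p functions on hydrogen) in a conductor-like polarizable continuum model of water. And where does the step end? It closes with a 3.7 kcal/mol reaction energy in enthalpy between the minima at the two ends of the path at ωB97M-V/def2-TZVP//B3LYP-D3(BJ)/ma-def2-SVP (with p functions on hydrogen) in a conductor-like polarizable continuum model of water.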